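Reading `C[N+:8](=[CH2:7])[C-:6](C(=O)CC#N)[C:9](CC#N)=[O:4]>>C[N:8]1[CH2:7][O:4][C:9](CC#N)=[C:6]1C(=O)CC#N` for the bonds to be made and broken, one new bond forms, C7-O4, and none breaks. The other changes are changes of bond order in the drawing. N8-C7 drops to a single bond, C9-O4 drops to a single bond, and C6-C9 rises to a double bond. On the left, N8 carries a formal positive charge and bears a methyl group, the methylene end C7 and the carbon C6. C6 carries a formal negative charge and bears two acyl groups, each with a cyanomethyl tail. The acyl group built on C9 supplies O4, and the other acyl group keeps its carbonyl group as drawn. On the right, the formal charges are gone and a ring of five atoms is closed: N8, C7, O4, C9 and C6. As drawn, from left to right, this step is a ring closure of an acyl azomethine ylide to a 4-oxazoline.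

The saddle point of this step and the minima on both sides were optimised at B3LYP-D3(BJ)/def2-SVP, and every other level below is a single point on those structures. The saddle point has the s-cis shape: the non-reacting carbonyl group on C6 has its oxygen on the same side of its bond to C6 as the forming double bond C6-C9. Three questions are open. How high is the barrier to forming C7-O4? What reaction energy separates the two sides? And how far do these two numbers differ from level to level on the same structures?

Energies are given in electronic energy at B3LYP-D3(BJ)/def2-SVP in the gas phase, unless something else is named, and a barrier is counted from the reactant at its lowest located minimum. For closing the ring, the calculation gives a barrier in electronic energy above the reactant at its lowest located minimum at B3LYP-D3(BJ)/def2-SVP in the gas phase that comes to 3.4 kcal/mol. The two sides of the step are separated by a -7.0 kcal/mol reaction energy in electronic energy between the separate, relaxed molecules of the two sides at B3LYP-D3(BJ)/def2-SVP in the gas phase.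

The single points begin with M06-2X/6-31G(d). The step there shows a barrier in electronic energy above the reactant at its lowest located minimum at M06-2X/6-31G(d)//B3LYP-D3(BJ)/def2-SVP in the gas phase that comes to 4.3 kcal/mol. Its two sides are separated by a -12.5 kcal/mol reaction energy in electronic energy between the separate, relaxed molecules of the two sides at M06-2X/6-31G(d)//B3LYP-D3(BJ)/def2-SVP in the gas phase. Set against B3LYP-D3(BJ)/def2-SVP, M06-2X/6-31G(d)//B3LYP-D3(BJ)/def2-SVP moves the barrier, counted from the reactant at its lowest located minimum, by 0.9 kcal/mol, which counts as about the same, both in electronic energy in the gas phase.

The second single-point level is PBE0-D3(BJ)/def2-SVP. The step there shows a barrier in electronic energy above the reactant at its lowest located minimum at PBE0-D3(BJ)/def2-SVP//B3LYP-D3(BJ)/def2-SVP in the gas phase that comes to 2.3 kcal/mol. Its two sides are separated by a -11.1 kcal/mol reaction energy in electronic energy between the separate, relaxed molecules of the two sides at PBE0-D3(BJ)/def2-SVP//B3LYP-D3(BJ)/def2-SVP in the gas phase. Set against B3LYP-D3(BJ)/def2-SVP, PBE0-D3(BJ)/def2-SVP//B3LYP-D3(BJ)/def2-SVP lowers the barrier, counted from the reactant at its lowest located minimum, by 1.1 kcal/mol, both in electronic energy in the gas phase.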